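Student: How do I tell what this methane loss costs when all I have is the drawn structures?

Let us put it as a problem. The reaction is `[H]/N=[C:2](/N[NH:3]C)[CH3:9]>>[H]/N=[C-:2]/[NH+]=[N:3]\C.[CH4:9]`. What barrier above the reactant, and what reaction energy, does the calculation give for it? The answer is wanted in the following convention. The RGD1 data set reports no path followed from this saddle point at a DFT level; it assigned the saddle point to this reaction with a trained classifier. The saddle point and the energies are the set's: electronic energies at B3LYP-D3/TZVP in the gas phase, each side as the set optimised it, each molecule on its own. Ours, at B3LYP-D3(BJ)/def2-SVP on the set's geometries, are the bond orders (Wiberg, IAO basis) and the IAO charges.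

Read the structures. In the reactant C2 carries the methyl carbon C9, an imine nitrogen and a hydrazine nitrogen, and that nitrogen is bonded to N3, which bears a methyl group and H3. On the product side methane stands apart, and the other molecule is drawn with a formal negative charge on C2 and a formal positive charge on the nitrogen between C2 and N3. Three bonds change. C9-C2 breaks, N3-H3 breaks, and C9-H3 forms. The reacting atoms form a ring of five atoms at the transition state.

How do the three bonds look at the saddle point? The optimised structure shows 1.32 Å for C9-H3 and 2.35 Å for C9-C2 and 1.38 Å for N3-H3 at the transition state. How far has each come in bond order? Here C9-C2 stands at 72% of its change in bond order, while N3-H3 stands at 58% of its change in bond order and C9-H3 stands at 57% of its change in bond order. Where does that place the saddle point? In the calculation the transition state is late.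

How high is the climb? The computed result is a barrier above the reactant that comes to 86.7 kcal/mol. What do the two product molecules cost? The calculation gives a reaction energy of 59.7 kcal/mol. And the way back? It has a 26.9 kcal/mol reverse barrier above the separate products.

Answer: a barrier of 86.7 kcal/mol above the reactant at B3LYP-D3/TZVP; a reaction energy of 59.7 kcal/mol at B3LYP-D3/TZVP.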